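Draw the two partners and look first at what sits on the reacting atoms. In `Fc1ccccc1[C:7]#[N+:4][S-:8]` the chain runs C7, N4, S8. C7 carries a benzene ring with a fluorine on the ring position next to the point of attachment, N4 stands in the middle with a formal plus charge, and S8 at the far end has a formal minus charge and nothing else on it. In `[CH2:2]=[CH:1]OC` the double bond joins C1 and C2. C1 carries the methoxy group and one hydrogen, while C2 is a bare methylene end. C7 and S8 are the two ends that can reach the double bond, so a five-membered ring closes whichever way round the partners meet.

That gives a fork. The path called substituted carbon at carbon is `Fc1ccccc1[C:7]#[N+:4][S-:8].CO[CH:1]=[CH2:2]>>CO[C@@H:1]1[C:7](c2ccccc2F)=[N:4][S:8][CH2:2]1`. There C7-C1 and S8-C2 form, and the product is `CO[C@H]1CSN=C1c1ccccc1F`. The path called substituted carbon at sulfur is `Fc1ccccc1[C:7]#[N+:4][S-:8].CO[CH:1]=[CH2:2]>>CO[C@@H:1]1[S:8][N:4]=[C:7](c2ccccc2F)[CH2:2]1`. There C7-C2 and S8-C1 form, and the product is `CO[C@H:1]1[CH2:2][C:7](c2ccccc2F)=[N:4][S:8]1`. On both paths C1-C2 drops to a single bond, and C7-N4 goes from a triple bond to a double bond as drawn.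

From these structures the forecaster reasoned that the methoxy group would donate into the double bond. It reasoned that C2 would be the nucleophilic end and that C1 would carry the positive character. The forecaster judged that C7 would be the electrophilic end of its partner. It expected that C2 would bond to C7 and that S8 would close onto C1. The forecaster argued that the adjacent oxygen could stabilize positive charge at C1. The forecaster expected that the substituted carbon at sulfur path would have the lower barrier. It also expected that the gap between the two barriers would be clear, and it guessed a figure for that gap.

Barriers are counted from the separated molecules; unless something else is named they are given in electronic energy, in the gas phase, at ωB97M-V/def2-TZVP//B3LYP-D3(BJ)/def2-SVP. The blind forecast that the substituted carbon at sulfur path would have the lower barrier holds: the barrier in electronic energy above the separated molecules at ωB97M-V/def2-TZVP//B3LYP-D3(BJ)/def2-SVP in the gas phase on the substituted carbon at carbon path, 13.0 kcal/mol, is higher than that on the substituted carbon at sulfur path, 9.5 kcal/mol. On the size of the gap, the blind forecast of 2.5 kcal/mol for the gap by which the substituted carbon at sulfur path would lie below the other, both barriers taken in electronic energy above the separated molecules at ωB97M-V/def2-TZVP//B3LYP-D3(BJ)/def2-SVP in the gas phase, came out 1.0 kcal/mol too small, which counts as a hit.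

The substituted carbon at sulfur path is favoured over the substituted carbon at carbon path, of the paths computed. Put as a single figure, the barrier in electronic energy above the separated molecules at ωB97M-V/def2-TZVP//B3LYP-D3(BJ)/def2-SVP in the gas phase of the substituted carbon at carbon path lies 3.5 kcal/mol above that of the substituted carbon at sulfur path. Beside that stands a second pair of barriers: the barrier in electronic energy above the separated molecules at B3LYP-D3(BJ)/def2-SVP in the gas phase on the substituted carbon at carbon path, 8.3 kcal/mol, is higher than that on the substituted carbon at sulfur path, 4.4 kcal/mol. For the two ring products, the reaction energy in electronic energy between the separate, relaxed molecules of the two sides at ωB97M-V/def2-TZVP//B3LYP-D3(BJ)/def2-SVP in the gas phase on the substituted carbon at sulfur path, -51.3 kcal/mol, is lower than that on the substituted carbon at carbon path, -46.9 kcal/mol.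

What do the two transition states look like? By bond order is meant the Wiberg bond order in the IAO basis, by charge the IAO charge, at B3LYP-D3(BJ)/def2-SVP. The transition state is early in both paths. On the substituted carbon at carbon path the new bonds are C7-C1 and S8-C2, and there the two forming bonds have made 33% of their change in bond order on average at the transition state of the substituted carbon at carbon path. On the substituted carbon at sulfur path the new bonds are C7-C2 and S8-C1, and there the two forming bonds have made 25% of their change in bond order on average at the transition state of the substituted carbon at sulfur path. As for how evenly the two new bonds are made, the synchronicity at the transition state of the substituted carbon at sulfur path, 0.77, is smaller than that at the transition state of the substituted carbon at carbon path, 0.96.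

The charges on the two carbons of the old double bond come next. The substituted carbon at carbon path shows -0.34 e on C2 at the transition state of the substituted carbon at carbon path and 0.04 e on C1. The substituted carbon at sulfur path shows -0.37 e on C2 at the transition state of the substituted carbon at sulfur path and 0.09 e on C1. Turning to the other molecule, at its carbon end the charge on C7 at the transition state of the substituted carbon at carbon path, 0.08 e, is more negative than that at the transition state of the substituted carbon at sulfur path, 0.11 e. At its sulfur end, the charge on S8 at the transition state of the substituted carbon at carbon path, 0.06 e, is more positive than that at the transition state of the substituted carbon at sulfur path, -0.05 e.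

Does the charge on S8 at the transition state go along with the barrier here?

In this pair the lower barrier in electronic energy above the separated molecules at ωB97M-V/def2-TZVP//B3LYP-D3(BJ)/def2-SVP in the gas phase goes with the more negative charge on S8 at the transition state.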